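The forecaster could see the two structures, the bonds that change, the level and the medium. It could see no number of the calculation: no energy, no length, no charge.

The step as drawn is `CC(C)/[CH:1]=[S+:2]/[O-:9].O=C(C(F)(F)F)[CH:3]=[CH2:6]>>CC(C)[C@H:1]1[S:2][O:9][C@@H:3](C(=O)C(F)(F)F)[CH2:6]1`.

As drawn, from left to right, this step is a 1,3-dipolar cycloaddition of a sulfine (a thiocarbonyl oxide) to an alkene.

Partner A is `CC(C)/[CH:1]=[S+:2]/[O-:9]`, which bears C1, S2 and O9, and partner B is `[CH2:6]=[CH:3]C(=O)C(F)(F)F`, which bears C3 and C6.

What do the drawings show? C1 bears the isopropyl group and a hydrogen and is joined to S2, and S2 carries the terminal oxygen O9. Partner B has a methylene end at C6, joined to C3, and C3 bears the trifluoroacetyl group. In the product C1 is joined to C6 and O9 is joined to C3, and the chain C1, S2, O9, C3, C6 has become a ring of five atoms. C1-C6 and O9-C3 are the two new bonds; each joins one end of partner A to one end of partner B.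

What might happen at the saddle point? From these structures the forecaster reasoned that the ketone on C3 would leave C6 the alkene position most open to attack. It reasoned that C1 would be the more carbanion-like end of partner A. The forecaster concluded that the contact between C1 and C6 should therefore run ahead of the contact between O9 and C3. The forecaster assumed that a forming carbon-carbon bond would be intrinsically long, and that C1-C6 should sit at a length to match. It expected O9-C3 to stay more stretched because that bond would lag and would reach a substituted carbon next to the ketone. The forecaster concluded that one bond running ahead and the other still long would make a central transition state. The forecaster judged that the barrier would be that of an activated partner, counted from the complex of the two.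

Now the calculation. Its saddle point is endo, with the carbonyl of the trifluoroacetyl group s-trans to the C6-C3 double bond, and the reacting atoms form a ring of five.

How far apart are C1 and C6 there? The optimised structure has C1-C6 measuring 2.09 Å at the transition state. The forecast of 2.20 Å for C1-C6 was 0.11 Å too long, which counts as a hit.

And the oxygen end of partner A? The same structure has O9-C3 measuring 2.29 Å. The forecast of 2.50 Å for O9-C3 was 0.21 Å too long.

The finished ring gives the scale for both contacts, with C1-C6 measuring 1.53 Å at the product end of the path and O9-C3 measuring 1.42 Å.

Lengths alone leave open how much bonding exists at the saddle point. For that question, the charges are IAO charges and the bond orders are of Wiberg's kind, in the IAO basis, at B3LYP-D3(BJ)/def2-SVP.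

How far have the two new bonds come? The saddle point carries a C1-C6 bond order of 0.46 at the transition state and an O9-C3 bond order of 0.24. Inside the partners the bonds stand at a C1-S2 bond order of 1.27, a C6-C3 bond order of 1.46 and an S2-O9 bond order of 1.20. C1-C6 has covered 46% of the way to its product bond order, and O9-C3 has covered 24% of the way to its product bond order. On average the two forming bonds stand at 35% of their change in bond order. The blind forecast that the transition state would be central does not hold: the transition state is early.

Does anything lie between the two ends of the path? Along the path the bonds change in one stage. As for the sequence, along the path C1-C6 changes before O9-C3.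

Which way does charge pass between the partners? Partner A has given up 0.05 e of charge at the transition state, and partner B has taken up 0.05 e of charge at the transition state.

Which pair of orbitals lies closer? The relevant levels are the HOMO of partner A at -6.7 eV at B3LYP-D3(BJ)/def2-SVP and the LUMO of partner B at -2.6 eV at B3LYP-D3(BJ)/def2-SVP. The gap from the HOMO of partner B to the LUMO of partner A at B3LYP-D3(BJ)/def2-SVP, 6.0 eV, is larger than the gap from the HOMO of partner A to the LUMO of partner B at B3LYP-D3(BJ)/def2-SVP, 4.1 eV.

What does it cost to bring the partners into the shapes they have at the saddle point? Unless something else is named, an energy here is an electronic energy at ωB97M-V/def2-TZVP on geometries from B3LYP-D3(BJ)/def2-SVP in the gas phase, and a barrier is counted from the complex of the two partners. For the distortion of each partner, the electronic distortion energy of partner B at B3LYP-D3(BJ)/def2-SVP in the gas phase, 8.7 kcal/mol, is smaller than that of partner A, 15.0 kcal/mol. Against that cost stands an electronic interaction energy of -18.3 kcal/mol between the two distorted partners at the transition state at B3LYP-D3(BJ)/def2-SVP in the gas phase.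

What does the whole step deliver? The calculation arrives at a reaction energy in electronic energy between the minima at the two ends of the path at ωB97M-V/def2-TZVP//B3LYP-D3(BJ)/def2-SVP in the gas phase that comes to -26.0 kcal/mol.

How high is the barrier on the way there? Keeping the structures of the saddle point and of the minima on both sides as B3LYP-D3(BJ)/def2-SVP gave them, the barrier in electronic energy above the complex of the two partners in the gas phase is 12.1 kcal/mol at B3LYP-D3(BJ)/def2-SVP, 11.8 kcal/mol at B3LYP-D3(BJ)/6-31G(d), 21.2 kcal/mol at M06-2X/def2-TZVP, 15.6 kcal/mol at PBE0-D3(BJ)/def2-TZVP and 21.2 kcal/mol at ωB97M-V/def2-TZVP. The blind forecast of 18.0 kcal/mol for the barrier in electronic energy above the complex of the two partners at ωB97M-V/def2-TZVP//B3LYP-D3(BJ)/def2-SVP in the gas phase was 3.2 kcal/mol too low.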